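`C=C(C)[C:2](C[CH2:8][OH:5])=[O:1]`

Which bonds have to be made and broken here, among C2-H8, O1-H5, C8-H8 and O5-H5? Read them off the drawn reaction: `C=C(C)[C:2](C[CH2:8][OH:5])=[O:1]>>C=C(C)[CH:2](C[CH:8]=[O:5])[OH:1]`. This step is classed by the bonds that change in it: a carbon-hydrogen bond forms, a hydrogen-oxygen bond forms, a carbon-hydrogen bond breaks, a hydrogen-oxygen bond breaks, a carbon-oxygen single bond becomes a double bond and a carbon-oxygen double bond becomes a single bond; the other members are steps that start from one molecule, taken from two public data sets and computed anew, that share this pattern. For the class it counts which bonds change and which of them share an atom, nothing else in the molecule; no member has more than 10 non-hydrogen atoms.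

What do you have on the left? It is a ketone that carries a primary alcohol on its chain. C2 is the carbonyl carbon, doubly bonded to O1. On one side C2 bears an alkene carbon, which holds a methyl group and a terminal methylene; on the other side it bears a methylene group, and that group links it to C8. What sits at C8? You find H8, one further hydrogen and O5, and O5 holds H5. Now the changes. C8-H8 breaks and C2-H8 forms. O5-H5 breaks and O1-H5 forms. C8-O5 rises to a double bond, and C2-O1 drops to a single bond. What do you have on the right? It is an aldehyde at C8, with one hydrogen on that carbon, and a secondary alcohol at C2, which now bears the former H8 and a hydroxyl group on O1. At the saddle point the reacting atoms C2, H8, C8, O5, H5 and O1 form a ring of six atoms.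

The two barriers told here count from the minimum at the reactant end of the path; in this class one molecule passes through the saddle point; all at B3LYP-D3(BJ)/def2-SVP in the gas phase, the geometries and harmonic frequencies too. The zero-point energy is the vibrational energy left at absolute zero; the saddle point's share less the starting point's is added to the electronic barrier. In electronic energy the barrier is 57.0 kcal/mol, with zero-point energy 52.1 kcal/mol: this step's correction comes to -4.9 kcal/mol. Counted over 76 of the class's steps, the correction has a median of -4.2 kcal/mol; the middle four fifths reach from -5.1 kcal/mol to -3.3 kcal/mol; the step told here lies inside that range. An estimate for a further step of the class: its electronic barrier with 4.2 kcal/mol taken off, give or take 0.9 kcal/mol; at least four counted steps in five bear that out. Tried on this step: 57.0 kcal/mol with 4.2 kcal/mol taken off comes to 52.8 kcal/mol; the calculation gives 52.1 kcal/mol: 0.7 kcal/mol off, inside the margin.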